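Study notes on one step, bonds to begin with. In `C[C:4]([CH+]/[CH:5]=[CH:7]/C(F)(F)F)=[CH2:8]>>C[C+:4]1C=[CH:5][C@@H:7](C(F)(F)F)[CH2:8]1` the new bond is C8-C7, which joins the methylene end to the carbon that bears the trifluoromethyl group. No bond is drawn as breaking outright. C8-C4 drops to a single bond. C5-C7 drops to a single bond, and the bond from C5 to the unlabelled carbon beside it rises to a double bond. On the left, the formal positive charge sits on the unlabelled carbon between C4 and C5. On the right, it sits on C4, which keeps its methyl group. The product `C[C+]1C=C[C@@H](C(F)(F)F)C1` holds a ring of five carbons.

The step drawn here, read from left to right, is a 4 pi electrocyclic ring closure of a pentadienyl cation.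

Now the question for these notes: what number do I write down as the barrier of this one saddle point? From which starting point is it counted? How far does it move when the level of theory changes on the same geometries? And how far does it move once a continuum medium surrounds the cation?

What follows is electronic energy at ωB97M-V/def2-TZVP on geometries from B3LYP-D3(BJ)/def2-SVP in the gas phase wherever nothing else is named, with each barrier counted from the reactant at its lowest located minimum. On this count, the calculation finds a barrier of 8.7 kcal/mol in electronic energy above the reactant at its lowest located minimum at ωB97M-V/def2-TZVP//B3LYP-D3(BJ)/def2-SVP in the gas phase.

What happens when the count starts somewhere else? The minimum at the reactant end of the path is a starting point of its own. Taken from there, the same saddle point has a barrier of 2.2 kcal/mol in electronic energy above the minimum at the reactant end of the path at ωB97M-V/def2-TZVP//B3LYP-D3(BJ)/def2-SVP in the gas phase. Whenever I quote this step, the zero goes next to the number.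

Next, hold the geometries still and change the level of theory alone. On the geometries optimised at B3LYP-D3(BJ)/def2-SVP, the saddle point's and those of the minima on both sides, the barrier in electronic energy above the reactant at its lowest located minimum in the gas phase comes to 10.2 kcal/mol at B3LYP-D3(BJ)/def2-SVP, 9.9 kcal/mol at B3LYP-D3(BJ)/6-31G(d), 8.5 kcal/mol at PBE0-D3(BJ)/def2-SVP, 10.0 kcal/mol at ωB97X-D/def2-TZVP and 8.7 kcal/mol at ωB97M-V/def2-TZVP. Each of these can also be read against the level that produced the geometries. Taking the smaller basis set for comparison, in electronic energy in the gas phase, the change from B3LYP-D3(BJ)/def2-SVP to B3LYP-D3(BJ)/6-31G(d)//B3LYP-D3(BJ)/def2-SVP moves the barrier, counted from the reactant at its lowest located minimum, by 0.3 kcal/mol, which counts as about the same. Changing the functional on the same basis set, in electronic energy in the gas phase, the change from B3LYP-D3(BJ)/def2-SVP to PBE0-D3(BJ)/def2-SVP//B3LYP-D3(BJ)/def2-SVP lowers the barrier, counted from the reactant at its lowest located minimum, by 1.7 kcal/mol. For the remaining comparison, in electronic energy in the gas phase, the change from B3LYP-D3(BJ)/def2-SVP to ωB97X-D/def2-TZVP//B3LYP-D3(BJ)/def2-SVP moves the barrier, counted from the reactant at its lowest located minimum, by 0.2 kcal/mol, which counts as about the same.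

Last come the continuum media, taken one at a time. For the first of them, going from the gas phase to a conductor-like polarizable continuum model of toluene at B3LYP-D3(BJ)/def2-SVP, in electronic energy, moves the barrier, counted from the reactant at its lowest located minimum, by 0.3 kcal/mol, which counts as about the same. With the second model of that medium, going from the gas phase to the SMD (solvation model based on density) continuum model of toluene at B3LYP-D3(BJ)/def2-SVP, in electronic energy, moves the barrier, counted from the reactant at its lowest located minimum, by 0.6 kcal/mol, which counts as about the same. Turning to the other medium, going from the gas phase to a conductor-like polarizable continuum model of acetonitrile at B3LYP-D3(BJ)/def2-SVP, in electronic energy, moves the barrier, counted from the reactant at its lowest located minimum, by 0.4 kcal/mol, which counts as about the same. And with its second model, going from the gas phase to the SMD (solvation model based on density) continuum model of acetonitrile at B3LYP-D3(BJ)/def2-SVP, in electronic energy, moves the barrier, counted from the reactant at its lowest located minimum, by 0.7 kcal/mol, which counts as about the same.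

Where does the step lead, once the ring has closed? The step has a reaction energy in electronic energy between the minima at the two ends of the path at B3LYP-D3(BJ)/def2-SVP in the gas phase that comes to -34.2 kcal/mol. It also shows a reaction energy in electronic energy between the minima at the two ends of the path at ωB97M-V/def2-TZVP//B3LYP-D3(BJ)/def2-SVP in the gas phase that comes to -38.5 kcal/mol.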